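Which bonds have to be made and broken in `COC(=O)[C:2](=[CH2:1])[CH2:5][O:4][C:3](SC)=[S:9]>>COC(=O)[C:2]([CH2:1][S:9][C:3](SC)=[O:4])=[CH2:5]`? S9-C1 is made and O4-C5 is broken.

As drawn, from left to right, this step is a [3,3] rearrangement of an O-allylic thiono compound to the S-allylic thiolo compound, drawn as one step.

What is the molecule on the left? It is one open-chain molecule. C2 carries the methyl ester group and is double-bonded to the methylene carbon C1. Its remaining bond runs to the methylene carbon C5, which holds O4. O4 is joined by a single bond to C3, and C3 carries S9 through a double bond and a methylthio group through a single bond.

What is the molecule on the right? It is an open-chain isomer of the reactant. C2 carries the methyl ester group and is double-bonded to the methylene carbon C5. Its remaining bond runs to the methylene carbon C1, which holds S9. S9 is joined by a single bond to C3, and C3 carries O4 as a carbonyl oxygen and the methylthio group through a single bond.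

Which drawn bonds change their order between the two sides? C3-O4 rises to a double bond, and so does C5-C2. S9-C3 drops to a single bond, and so does C2-C1.

What sits at the reacting carbons? C1 and C5 each bear two hydrogens, and C2 bears none.

Reaction energies are differences between the reactant and the product, each at its lowest located minimum; the geometries come from B3LYP-D3(BJ)/def2-SVP and stay the same at both levels; the energies are electronic, in the gas phase.

This step's reaction energy is -14.4 kcal/mol at B3LYP-D3(BJ)/def2-SVP and -17.1 kcal/mol at B3LYP-D3(BJ)/def2-TZVP; the shift is -2.7 kcal/mol.

In this class, with 367 steps counted, the same change of level shifts the reaction energy by -2.3 kcal/mol in the median, by -2.7 kcal/mol to -1.8 kcal/mol in eight of ten; among those counted, this step lies at the lower end of that span.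

For a further step in this class, take 2.3 kcal/mol off its reaction energy at B3LYP-D3(BJ)/def2-SVP to estimate the one at B3LYP-D3(BJ)/def2-TZVP, usually to within 0.5 kcal/mol (how far that span reaches from its median); it is the shift's spread that the margin measures: how near either level comes to the true value is another matter.

On this step: -14.4 kcal/mol less 2.3 kcal/mol gives -16.7 kcal/mol, against -17.1 kcal/mol at B3LYP-D3(BJ)/def2-TZVP; the two values lie 0.4 kcal/mol apart, inside the margin; the rule aside, 2.7 kcal/mol separates the value at B3LYP-D3(BJ)/def2-SVP from the value at B3LYP-D3(BJ)/def2-TZVP.

How often such an estimate holds was counted on some computed cases of the class; for further cases it may hold less often.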